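The step as drawn is `FC(F)(F)[C:7]#[N+:8][O-:6].COC(=O)[C:1]#[C:5]C(F)(F)F>>COC(=O)[c:1]1[c:7](C(F)(F)F)[n:8][o:6][c:5]1C(F)(F)F`. The step drawn here, read from left to right, is a 1,3-dipolar cycloaddition of a nitrile oxide to an alkyne.

Two molecules stand on the left. The nitrile oxide carries a trifluoromethyl group on its carbon, C7; this carbon is linked by a triple bond to N8, and N8 in turn bears O6. As drawn, N8 holds a formal positive charge and O6 a formal negative charge. The alkyne has its triple bond between C1 and C5, and its two ends differ: C1 bears a methyl ester group, attached through the carbonyl carbon of the ester, while C5 bears another trifluoromethyl group. None of C7, C1 and C5 carries a hydrogen atom; the hydrogen atoms of the pair all belong to the methyl group of the ester.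

Two bonds form. C7-C1 joins the carbon of the nitrile oxide to the alkyne carbon that bears the ester group, and O6-C5 joins the oxygen to the alkyne carbon that bears the trifluoromethyl group. The two ends of the alkyne allow two orientations, and the step drawn here is this one. C7-N8 and C1-C5 are drawn as triple bonds on the left, and neither stands as a triple bond on the right. The formal charges on N8 and O6 are absent from the product. At the saddle point the reacting atoms C7, N8, O6, C5 and C1 form a ring of five atoms.

The product holds a new five-membered ring of one oxygen, one nitrogen and three carbon atoms, with the ester group on C1 and a trifluoromethyl group on each of C7 and C5.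

In this class two molecules meet at the saddle point; level, geometries and harmonic frequencies: B3LYP-D3(BJ)/def2-SVP, gas phase; both barriers count from the separated molecules. Vibrations keep half a quantum each even at absolute zero: the zero-point energy; its change on the way to the saddle point goes into the barrier. 6.0 kcal/mol in electronic energy, 6.5 kcal/mol with zero-point energy: a correction of +0.5 kcal/mol. 118 reactions of the class are counted: their median correction is +0.6 kcal/mol, and four of five run from +0.3 kcal/mol to +1.0 kcal/mol. A margin of 0.4 kcal/mol around the electronic barrier plus 0.6 kcal/mol took in at least four in five of these reactions: keep it for a further reaction. For this reaction the sum is 6.6 kcal/mol, the computed barrier 6.5 kcal/mol: a gap of 0.1 kcal/mol, inside the margin.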